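Look at the structures with me, because they are all the forecaster had: `c1ccc(cc1)C[N:9](CC[C@@]1(c2ccc(cc2)F)CCOC2(CCCCC2)C1)CCC[CH2:5][Br:6]>>C1C2(C[C@](CCO2)(CC[N+:9]2(CCC[CH2:5]2)Cc2ccccc2)c2ccc(cc2)F)CCCC1.[Br-:6]`. The change drawn is a ring closure in which an amine expels bromide from its own chain. The forecaster reasoned that the neutral reactant would become a charge-separated pair of ammonium and bromide. What should that cost in the gas phase? The forecaster argued that only the mutual attraction of the developing charges would stabilise them. It reasoned that this would make the barrier much higher.

What should pull the other way? It judged that bromide would be a good leaving group because its large polarisable electron cloud would carry charge well. It thought that the alkyl and benzyl substituents on the tertiary nitrogen would help stabilise the positive charge. You would also expect the primary carbon C5 to be open to attack, the forecaster reasoned. And the ring? The forecaster expected the closing five-membered ring to force nitrogen, C5 and bromine out of a straight line at a small cost. It expected only small effects from the remote fluorophenyl and spiro ether portions. The forecaster pictured a late transition state like an ion pair, with the bond to bromine strongly stretched and the bond to nitrogen fairly advanced.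

Now you turn to the calculation. A neural network potential named OrbMol v2 provided both geometries and energies. Keep in mind that energies are gas-phase electronic energy, measured from the starting minimum. What does the whole step cost? You find a reaction energy of 0.4 kcal/mol, from start to end of the path, with the products together as an ion pair. And how high is the climb? The calculation places the step at a barrier of 25.3 kcal/mol. The blind forecast of 23.0 kcal/mol for the barrier ended up 2.3 kcal/mol too low. A single starting conformer lies behind the barrier.

Next, the geometry. For the bond to bromine, the reactant has a C5-Br6 distance of 1.95 Å at the path's start, and the saddle point has C5-Br6 at 2.51 Å at the saddle point. The forecast of 2.55 Å for C5-Br6 proved 0.04 Å too long. The Wiberg bond orders were taken from GFN2-xTB. The optimised saddle point carries C5-Br6 with a bond order of 0.55 at the transition state and N9-C5 with a bond order of 0.32. What about the new bond to nitrogen? The product has N9-C5 of length 1.53 Å at the end of the path, and the saddle point has N9-C5 measuring 2.06 Å at the saddle. The forecast of 2.05 Å for N9-C5 was 0.01 Å too short. The potential imitates ωB97M-V with def2-TZVPD. The reaction energy is uphill only because nothing solvates the ions in the gas phase: in a polar solvent such a ring closure runs downhill, to the ammonium salt.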